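`[Rh+2:1]<-1<-2<-3<-4(<-[n:6]5c(O)c(cnc5-c5[cH:5]sc(C)n5)C(=O)NC(C)(C)c5ccccc5)([O:3]C(C)=[O:2])<-[c-]5(C)[c]4(C)[c]3(C)[c]2([c]15C)C`

Next to Rh1 sits N6, a nitrogen of a six-membered ring that also holds a second nitrogen, a hydroxyl group and an amide, in the step `[Rh+2:1]<-1<-2<-3<-4(<-[n:6]5c(O)c(cnc5-c5[cH:5]sc(C)n5)C(=O)NC(C)(C)c5ccccc5)([O:3]C(C)=[O:2])<-[c-]5(C)[c]4(C)[c]3(C)[c]2([c]15C)C>>[Rh+2:1]<-1<-2<-3<-45(<-[O:3]=C([OH:2])C)(<-[n:6]6c(ncc(C(=O)NC(C)(c7ccccc7)C)c6O)-c6[c:5]5sc(C)n6)<-[c]5(C)[c]1(C)[c-]2([c]3(C)[c]54C)C`. The ligands of Rh1 at the start include pentamethylcyclopentadienyl and acetate. An arrow in the drawing marks a ligand atom that lends electrons to the metal, and neighbouring carbons with arrows are held side-on as one unit. The energies and structures were produced by OrbMol v2, a neural network potential. The amide nitrogen carries a carbon with two methyl groups and a phenyl ring, and this arm takes no part in the bond changes. The carbon beside N6 carries a five-membered ring with sulfur, nitrogen and a methyl group, and in that ring the carbon C5, next to sulfur, bears the hydrogen H5. As drawn, the step is a metalation of an aromatic carbon by rhodium, with the proton passed to a bound carboxylate. By the drawing, Rh1-C5 and H5-O2 form, and C5-H5 breaks. In the end drawing O3 remains on Rh1 as a carbonyl oxygen, O2 carries the former H5 as a hydroxyl group, and Rh1, N6 and C5 share a new five-membered ring with two carbons of the aromatic rings.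

The drawing leaves several matters open. How far does C5 stand from the metal before the new bond appears? At the start C5 is within reach of Rh1, a contact that is not drawn. How does that distance run along the path? Rh1-C5 is 2.56 Å in the reactant form, 2.24 Å in the transition state and 2.04 Å in the product form. How far has H5 left C5 in the transition structure, and what line does it follow toward O2? In the reactant form C5-H5 is 1.08 Å, at the transition state 1.29 Å, and H5-O2 moves from 1.33 Å at the saddle to 0.98 Å in the product form. The angle C5-H5-O2 is 172° in the transition structure. Does O3 keep its place on the metal while O2 takes the hydrogen? At the saddle point Rh1-O3 stands at 2.10 Å; it is 2.06 Å in the reactant form and 2.19 Å in the product form. What angles does the metal hold within the new ring and toward the oxygen? The angle N6-Rh1-C5 is 77° at the saddle point and 77° in the product form, and the angle O3-Rh1-C5 measures 97° in the transition state.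

The energies rest on a further layer of treatment. OrbMol v2 was fitted to ωB97M-V/def2-TZVPD; a small network trained at this level on like steps corrected the electronic energies. The electronic energies contain no zero-point energy, and a hydrogen moves in this step. The system carries a single positive charge, and the counterion was left out. Counting starts at the first minimum, in gas-phase electronic energy. The forward step requires a climb of 7.7 kcal/mol to the saddle point. The path was followed from one initial conformer. The barrier is counted from the form with one free carboxylate arm, not from the chelate. Counted from the start, the final form is 8.6 kcal/mol lower. The product form then faces a return barrier of 16.3 kcal/mol.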